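In the diazo partner `C[CH:6]=[N+:3]=[N-:2]`, C6 bears a methyl group and one hydrogen and is bonded to N3, which is bonded in turn to the terminal N2. In the second partner `CC(=O)N[C:7](C)=[CH2:5]`, C7 bears a methyl group and the nitrogen of an acetamido group, and it is double-bonded to the methylene end C5. The step as a whole is drawn as `C[CH:6]=[N+:3]=[N-:2].CC(=O)N[C:7](C)=[CH2:5]>>CC(=O)N[C@@:7]1(C)[C@H:6](C)[N:3]=[N:2][CH2:5]1`. As drawn, from left to right, this step is a 1,3-dipolar cycloaddition of a diazo compound to an alkene. The bonds C6-C7 and N2-C5 form, while C7-C5 and C6-N3 each drop to a single bond. The drawn product holds a five-membered ring.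

The forecaster reasoned that both partners were electron-rich and that the pairing was mismatched. That mismatch should lift the barrier. A new bond from C6 to C7 should add a further cost, since forming a quaternary centre would be expensive. For the reaction energy, the forecaster reasoned that two pi bonds would give way to two sigma bonds, which should make the step strongly exothermic. Loss of the enamide conjugation and the new quaternary carbon were expected to temper that release.

Unless the sentence names something else, read every energy as electronic energy at ωB97M-V/def2-TZVP on geometries from B3LYP-D3(BJ)/def2-SVP in the gas phase and every barrier as measured from the complex of the two partners. The calculation finds a barrier of 22.3 kcal/mol above the complex of the two partners, in electronic energy at ωB97M-V/def2-TZVP//B3LYP-D3(BJ)/def2-SVP in the gas phase. On the height of this saddle point, the blind forecast of 24.0 kcal/mol for the barrier in electronic energy above the complex of the two partners at ωB97M-V/def2-TZVP//B3LYP-D3(BJ)/def2-SVP in the gas phase turned out 1.7 kcal/mol too high, which counts as a hit.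

Zero-point energy is the vibrational energy that a molecule keeps even in its lowest vibrational state. With that term included, the saddle point stands at a barrier of 22.7 kcal/mol above the complex of the two partners, in electronic energy with zero-point energy at ωB97M-V/def2-TZVP//B3LYP-D3(BJ)/def2-SVP in the gas phase. Enthalpy brings a barrier of 21.4 kcal/mol above the complex of the two partners, in enthalpy at ωB97M-V/def2-TZVP//B3LYP-D3(BJ)/def2-SVP in the gas phase. The turn to free energy yields a barrier of 25.3 kcal/mol above the complex of the two partners, in free energy (harmonic, 1 atm) at ωB97M-V/def2-TZVP//B3LYP-D3(BJ)/def2-SVP in the gas phase. Another treatment of the vibrations yields a barrier of 24.4 kcal/mol above the complex of the two partners, in free energy (low modes after Grimme, 1 atm) at ωB97M-V/def2-TZVP//B3LYP-D3(BJ)/def2-SVP in the gas phase. In the other standard state, the harmonic treatment stands at a barrier of 25.3 kcal/mol above the complex of the two partners, in free energy (harmonic, 1 M) at ωB97M-V/def2-TZVP//B3LYP-D3(BJ)/def2-SVP in the gas phase. The low-mode treatment there stands at a barrier of 24.4 kcal/mol above the complex of the two partners, in free energy (low modes after Grimme, 1 M) at ωB97M-V/def2-TZVP//B3LYP-D3(BJ)/def2-SVP in the gas phase.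

The level of theory is the last thing to vary. One set of structures, the saddle point and the minima on both sides as optimised at B3LYP-D3(BJ)/def2-SVP, gives a barrier in electronic energy above the complex of the two partners in the gas phase of 21.6 kcal/mol at B3LYP-D3(BJ)/def2-SVP, 22.2 kcal/mol at M06-2X/6-311+G(d,p), 21.9 kcal/mol at M06-2X/6-31G(d) and 22.3 kcal/mol at ωB97M-V/def2-TZVP. Against the geometries' own level, from B3LYP-D3(BJ)/def2-SVP to M06-2X/6-311+G(d,p)//B3LYP-D3(BJ)/def2-SVP the barrier, counted from the complex of the two partners, moves by 0.6 kcal/mol: the two values count as about the same; both barriers are in electronic energy in the gas phase. Likewise, from B3LYP-D3(BJ)/def2-SVP to M06-2X/6-31G(d)//B3LYP-D3(BJ)/def2-SVP the barrier, counted from the complex of the two partners, moves by 0.3 kcal/mol: the two values count as about the same; both barriers are in electronic energy in the gas phase.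

Beyond the saddle point the path runs on to the product. The step shows a -20.9 kcal/mol reaction energy between the minima at the two ends of the path, in electronic energy at B3LYP-D3(BJ)/def2-SVP in the gas phase. The path ends with a -31.1 kcal/mol reaction energy between the minima at the two ends of the path, in electronic energy at ωB97M-V/def2-TZVP//B3LYP-D3(BJ)/def2-SVP in the gas phase. The blind forecast of -34.0 kcal/mol for the reaction energy in electronic energy between the minima at the two ends of the path at ωB97M-V/def2-TZVP//B3LYP-D3(BJ)/def2-SVP in the gas phase turned out 2.9 kcal/mol too low.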